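`Clc1ccccc1[C:7]#[N+:5][O-:2].COC(=O)[C:3]#[C:8]C(F)(F)F`

The bonds to make are C7-C8 and O2-C3, and the ones to give up are the triple bonds C7-N5 and C8-C3, as this drawing of the step has it: `Clc1ccccc1[C:7]#[N+:5][O-:2].COC(=O)[C:3]#[C:8]C(F)(F)F>>COC(=O)[c:3]1[o:2][n:5][c:7](-c2ccccc2Cl)[c:8]1C(F)(F)F`. The step drawn here, read from left to right, is a 1,3-dipolar cycloaddition of a nitrile oxide to an alkyne.

Two molecules stand on the left. One is the nitrile oxide, in which C7 is bonded to N5 and N5 in turn carries O2; the formal charges are plus on N5 and minus on O2. Beyond C7 lies a benzene ring, and a chlorine sits on the ring carbon next to the one attached to C7. The other molecule is the alkyne, whose two triple-bonded carbons carry different groups: C3 bears a methyl ester group, attached through the ester's carbonyl carbon, and C8 bears a trifluoromethyl group.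

One molecule stands on the right, an isoxazole, with a ring of five atoms running O2, N5, C7, C8, C3 and back to O2. It carries no formal charges. The new bond C7-C8 joins the carbon end of the nitrile oxide to the alkyne carbon with the trifluoromethyl group, and the new bond O2-C3 joins the oxygen end to the alkyne carbon with the ester group. C8 is the ring carbon between the two others, with C7 on one side, holding the chlorinated benzene ring, and C3 on the other, bonded to O2.

Reaction energies are differences between the separate, relaxed molecules of the two sides; both levels are run on one set of geometries, from B3LYP-D3(BJ)/def2-SVP; all energies are electronic energies in the gas phase. For this step the calculation gives a reaction energy of -83.4 kcal/mol at B3LYP-D3(BJ)/def2-SVP and of -88.0 kcal/mol at ωB97M-V/def2-TZVP; that is a shift of -4.6 kcal/mol. Over 231 counted steps of this class, the same change of level shifts the reaction energy by -3.5 kcal/mol in the median, by -4.5 kcal/mol to -2.6 kcal/mol in eight of ten; this step, one of those counted, lies under that span. With a further step of this class in hand, the reaction energy at ωB97M-V/def2-TZVP is estimated as the one at B3LYP-D3(BJ)/def2-SVP less 3.5 kcal/mol; 1.0 kcal/mol is the margin (how far that span reaches from its median); that margin is on the change of level alone. For this step the rule yields -83.4 kcal/mol less 3.5 kcal/mol, that is -86.9 kcal/mol; at ωB97M-V/def2-TZVP the calculation gives -88.0 kcal/mol; the difference, 1.1 kcal/mol, is outside the margin.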